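Two bonds have to be made in `CC(=O)[N-:9][N+:3](C)=[CH2:6].CCC[CH:5]=[CH2:4]>>CCC[C@@H:5]1[CH2:6][N:3](C)[N:9](C(C)=O)[CH2:4]1`: C6-C5 and N9-C4. Nothing is broken outright: C6-N3 drops to a single bond and C5-C4 drops to a single bond, so each of the two double bonds of the starting materials remains as a single bond in the ring.

The step drawn here, read from left to right, is a 1,3-dipolar cycloaddition of an azomethine imine to an alkene.

The azomethine imine `CC(=O)[N-:9][N+:3](C)=[CH2:6]` is neutral overall and carries two formal charges, the negative one on N9 and the positive one on N3. The two nitrogens are joined by a single bond, and that bond stays in place through the step. N9 also bears an acetyl group. N3 bears a methyl group and is double-bonded to C6, a methylene end with two hydrogens and no substituent. The alkene `CCC[CH:5]=[CH2:4]` is terminal: C4 is its methylene end, and C5 carries one hydrogen and a propyl chain.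

The labels fix the pairing. C6-C5 forms between the methylene end of the azomethine imine and the propyl-bearing carbon of the alkene. N9-C4 forms between the acetyl-bearing nitrogen and the methylene end of the alkene.

The product `CCC[C@@H:5]1[CH2:6][N:3](C)[N:9](C(C)=O)[CH2:4]1` is a saturated five-membered ring of three carbons and two adjacent nitrogens, read round in the order N3, C6, C5, C4, N9. Three of the ring atoms, C6, N3 and N9, come from the azomethine imine, and two, C4 and C5, from the alkene. Both formal charges are gone. N3 keeps its methyl group and N9 its acetyl group, now as neutral ring nitrogens, and the carbonyl of the acetyl group stays outside the ring. C6 and C4 are now ring methylene groups. C5 keeps its propyl chain and its hydrogen and is a stereocentre, drawn with one configuration.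

The transition state of this step has the endo shape. The drawn structures give the connectivity at the two ends of the step and stop there: the position of the saddle point between those ends is something they do not contain. A path was therefore followed from the saddle point down to both ends. The question for that path is where between its two ends the saddle point lies.

Counted from the complex of the two partners, the energies are electronic, at B3LYP-D3(BJ)/def2-SVP in the gas phase; how far a bond has come is measured by the share made of its change in Wiberg bond order from end to end of the path. This step's barrier is 8.1 kcal/mol and its reaction energy -41.1 kcal/mol. The saddle point has C6-C5 at 2.23 Å (bond order 0.34) and N9-C4 at 2.28 Å (bond order 0.28). On the mean the two forming bonds have come 31% of their way at the saddle point; the 120 steps of its class computed alike show a median of 31%, eight of ten between 27% and 34%: this step lies inside that span. These steps split at their median reaction energy, -37.5 kcal/mol: the more downhill half has its saddle points at a median of 31%, the other half at 32%: within a point of each other: in this class the two halves do not part; this step is of the more downhill half. Three classes computed alike, in the order of their median reaction energies, each with that median and with the median of how far the bonds have come at its saddle points: this step's own class, 120 steps: -37.5 kcal/mol, 31%; 2,117 steps of the kind a Claisen-type [3,3]-sigmatropic rearrangement of an allyl vinyl or allyl aryl ether, sulfide or amine: -16.3 kcal/mol, 44%; 74 steps of the kind a loss of dinitrogen from a 2,5-disubstituted tetrazole to a nitrile imine: +20.4 kcal/mol, 68%. Within 4 points of the median of this step's class: there lie eight of ten or more of its steps, and so much a next step of the class has to allow for.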